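What happens at each atom when this chlorinated ring gives off carbon monoxide?

Let us take it slowly and start from the drawing, `CC(=O)N(C)[C:1]1=[C:6](Cl)[C:5](=[O:10])[C:7](=[O:9])[O:3]1>>CC(=O)N(C)[C:1]([C:6](Cl)=[C:5]=[O:10])=[O:3].[C-:7]#[O+:9]`, with what sits on the ring: C1 carries a nitrogen that bears a methyl group and an acetyl group, C6 carries a chlorine, and C5 and C7 are neighbouring carbonyl carbons, with O10 on C5 and O9 on C7.

As drawn, from left to right, this step is a loss of carbon monoxide from a furan-2,3-dione to an alpha-oxoketene.

The ring of the reactant has five atoms: O3, C1, C6, C5 and C7. Its one carbon-carbon double bond lies between C1 and C6, and O3 bridges C1 and C7. Two bonds break: O3-C7 and C7-C5. C7 and O9 then form carbon monoxide, where C7-O9 is drawn as a triple bond, with a formal negative charge on C7 and a formal positive charge on O9. In the open-chain product, O3-C1 rises to a double bond, which makes C1 a carbonyl carbon on the nitrogen. C6-C1 drops to a single bond. C5-C6 rises to a double bond, and C5 is then bonded to two atoms, C6 and O10, each by a double bond.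

All barriers rest on electronic energies from B3LYP-D3(BJ)/def2-SVP; the zero of every barrier is the reactant at its lowest located minimum; the geometries are those optimised in the gas phase, and a solvent model enters by single-point energies on them.

For this step the calculation gives a barrier of 31.9 kcal/mol in a conductor-like polarizable continuum model of acetonitrile and of 33.1 kcal/mol in the SMD (solvation model based on density) continuum model of acetonitrile: a change of +1.2 kcal/mol.

Looking at all 368 counted steps of this class, the median of the shifts is +1.2 kcal/mol, and +0.9 kcal/mol to +1.5 kcal/mol is the span of eight in ten; this step belongs to those counted and lies within that span.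

Should a further step of the class come up, the class's rule gives that step's barrier in the SMD model of acetonitrile as the one in the conductor-like model of acetonitrile plus 1.2 kcal/mol; the margin on that is 0.3 kcal/mol (so far does the span reach from its median); such a margin leaves each model's own error aside.

For the step at hand, 31.9 kcal/mol plus 1.2 kcal/mol gives 33.1 kcal/mol, the very value computed in the SMD model of acetonitrile, to the tenth; without the 1.2 kcal/mol of the rule the gap is 1.2 kcal/mol.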